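The alkene `C[C:4](C#N)=[CH2:7]` has two distinct ends: C4 carries a methyl group and a cyano group, and C7 is a methylene end with two hydrogens. The peracid `FC(F)(F)[C:6](=[O:1])[O:10][OH:2]` holds a chain of atoms from its carbonyl carbon to its peroxide hydrogen: C6 bears the trifluoromethyl group and the carbonyl oxygen O1, and is joined through O10 to O2, which carries H2. The reaction as drawn is `C[C:4](C#N)=[CH2:7].FC(F)(F)[C:6](=[O:1])[O:10][OH:2]>>C[C@@:4]1(C#N)[CH2:7][O:2]1.FC(F)(F)[C:6]([OH:1])=[O:10]`. As drawn, from left to right, this step is an epoxidation of an alkene by a peracid (the Prilezhaev reaction).

O2, the terminal oxygen of the peroxide unit, is the atom that passes from one molecule to the other. On the peracid side, O2-O10 breaks and O2-H2 breaks. H2-O1 forms at the carbonyl oxygen, C6-O1 drops to a single bond, and O10-C6 rises to a double bond. H2 thus stays with the peracid fragment, and the two oxygens O1 and O10 exchange their roles around C6. On the alkene side, C7-C4 drops to a single bond, and C7-O2 and C4-O2 form, with both alkene carbons bonding to the same oxygen. The methyl group, the cyano group, the trifluoromethyl group and the hydrogens on C7 take part in none of these bond changes.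

New in the product `C[C@@:4]1(C#N)[CH2:7][O:2]1` is a three-membered ring of C4, C7 and O2. C4 now bears four different substituents and is drawn as a single stereocentre. The other product, `O=C(O)C(F)(F)F`, is the carboxylic acid left behind when the peracid has given up O2.

B3LYP-D3(BJ)/def2-SVP for energies, geometries and harmonic frequencies alike, ideal gases at 298.15 K and 1 atm each; in this class two molecules meet at the saddle point, and barriers count from the separated molecules. From electronic to Gibbs free energy a barrier adds three changes: zero-point energy, thermal enthalpy, and entropy times minus the temperature. This reaction's barrier: 11.4 kcal/mol in electronic energy, 21.9 kcal/mol in free energy; the correction is +10.5 kcal/mol. The entropy term alone comes to +10.7 kcal/mol: at the saddle point two molecules move as one unit, and free motion has turned into vibration. 177 reactions counted for the class: a median correction of +10.8 kcal/mol, four in five between +10.2 kcal/mol and +11.8 kcal/mol; here it lies inside that range. Adding 10.8 kcal/mol to the electronic barrier of each of these reactions gave the one in free energy to within 1.0 kcal/mol in at least four cases in five: the margin to keep. This reaction's own sum, 22.2 kcal/mol, misses the computed 21.9 kcal/mol by 0.3 kcal/mol: inside the margin.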